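What happens to these two molecules, bond by bond, on the way to the ring, and how high is the climb?

Good question; let us take it slowly, starting at the reactant end of the path, with the reaction as drawn: `N#CC[N:3]=[N+:2]=[N-:5].CC(C)OC[C:6]#[CH:9]>>CC(C)OC[c:6]1[n:5][n:2][n:3](CC#N)[cH:9]1`. As drawn, from left to right, this step is a 1,3-dipolar cycloaddition of an azide to an alkyne.

On the left, the azide is a chain of three nitrogens, N3, N2 and N5, with a formal plus charge on N2 and a formal minus charge on N5. N3 carries a methylene group, and that methylene carries the cyano group. The alkyne has a triple bond between C6 and C9. C9 carries the terminal hydrogen, while C6 carries a methylene group linked through oxygen to an isopropyl group.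

The molecule on the right holds a five-membered ring of three nitrogens and two carbons. Read round that ring and you meet C6, N5, N2, N3, C9 and then C6 again. Two bonds form, N3-C9 and N5-C6. Each nitrogen at an end of the chain gains a carbon partner, and each alkyne carbon gains a nitrogen partner. N2, in the middle of the chain, gains no new bond. N3 keeps its methylene group, so the cyanomethyl group ends up on a ring nitrogen next to C9. C6 keeps its side chain, and C9 keeps its hydrogen.

Two conventions are needed now. Energies are given in electronic energy at B3LYP-D3(BJ)/def2-SVP in the gas phase and a barrier is counted from the complex of the two partners, unless something else is named. Bond orders are Wiberg bond orders in the IAO basis.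

Now take the pairs N3, C9 and N5, C6, where the new bonds are to form: the point at 2% of the stretch of the path in which the bonds change has an electronic energy at B3LYP-D3(BJ)/def2-SVP in the gas phase of 13.7 kcal/mol above the complex of the two partners, with 2.49 Å for N3-C9 (bond order 0.07), 2.53 Å for N5-C6 (0.07). Along the path the bonds change in one stage.

Where does the transition state lie? The transition state comes at 30% of the stretch of the path in which the bonds change.

How high is the climb to it? The calculation gives a barrier of 19.2 kcal/mol in electronic energy above the complex of the two partners at B3LYP-D3(BJ)/def2-SVP in the gas phase. Beside that stands a barrier of 23.0 kcal/mol in electronic energy above the complex of the two partners at ωB97M-V/def2-TZVP//B3LYP-D3(BJ)/def2-SVP in the gas phase.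

How far have the forming bonds changed at that point? The two forming bonds have made 21% of their change in bond order at the transition state, on average: by that measure (under 40% early, over 60% late) it is early; where it lies on the way, in per cent of the stretch, is another measure.

Look again at N3-C9 and N5-C6: the point at 98% of the stretch of the path in which the bonds change has an electronic energy at B3LYP-D3(BJ)/def2-SVP in the gas phase of 48.8 kcal/mol below the complex of the two partners, with 1.43 Å for N3-C9 (bond order 1.18), 1.39 Å for N5-C6 (1.26). At 98% of that stretch the path is not yet at its end: the energy there lies 20.0 kcal/mol above the minimum at the product end of the path. The step has a reaction energy that comes to -68.8 kcal/mol in electronic energy between the minima at the two ends of the path at B3LYP-D3(BJ)/def2-SVP in the gas phase.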